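Let us begin with what the four paths share. You have the same two starting molecules every time: the diene `N#C/[CH:1]=[CH:3]/[CH:2]=[CH2:8]`, which carries a cyano group on C1, and the alkene `O=[N+]([O-])[CH:9]=[CH2:5]`, which carries a nitro group on C9. In every path the reacting atoms form a ring of six atoms at the transition state, and every product is a cyclohexene. Within the diene, C8-C2 and C3-C1 each drop to a single bond, and C2-C3 rises to a double bond. The double bond of the alkene drops to a single bond as well.

Where is the fork? It lies in how the alkene is joined to the two ends of the diene. On the two ortho paths, C8-C5 and C1-C9 are the new bonds, and the carbon with the nitro group ends up next to the carbon with the cyano group, as in `N#C[C@H:1]1[CH:3]=[CH:2][CH2:8][CH2:5][C@H:9]1[N+](=O)[O-]`. On the two meta paths, C8-C9 and C1-C5 are the new bonds, and a methylene carbon separates the two substituted carbons, as in `N#C[C@@H]1C=CC[C@@H]([N+](=O)[O-])C1`. Each of these two ways of joining comes in an endo and an exo form, which gives you four names: endo ortho, exo ortho, exo meta, endo meta. Three questions are open. How far have the new bonds come at each transition state? Do the two new bonds of one path keep pace? How high is each barrier?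

A word on the measures: the bond orders are of Wiberg's kind, in the IAO basis and the charges are IAO charges, at B3LYP-D3(BJ)/def2-SVP. Take the position along the path to start with: the transition state is early in all four paths. For the endo ortho path, on average the two forming bonds stand at 34% of their change in bond order at the transition state of the endo ortho path, and for the endo meta path, on average the two forming bonds stand at 35% of their change in bond order at the transition state of the endo meta path.

Do the two bonds keep pace? Look at the ortho pair: at the transition state of the endo ortho path, C8-C5 is further along than C1-C9, and likewise C8-C5 is further along than C1-C9 at the transition state of the exo ortho path. One figure covers all four paths side by side, and it runs in rising order of the synchronicity at the transition state: the endo ortho path, 0.68, and the exo ortho path, 0.70, about the same; the exo meta path, 0.90, and the endo meta path, 0.92, about the same.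

Now the heights. Here energies are given in electronic energy at ωB97M-V/def2-TZVP//B3LYP-D3(BJ)/def2-SVP in the gas phase, unless something else is named, and a barrier is counted from the separated molecules. The endo ortho path has a 17.7 kcal/mol barrier in electronic energy above the separated molecules at ωB97M-V/def2-TZVP//B3LYP-D3(BJ)/def2-SVP in the gas phase on the endo ortho path. The exo ortho path shows an 18.0 kcal/mol barrier in electronic energy above the separated molecules at ωB97M-V/def2-TZVP//B3LYP-D3(BJ)/def2-SVP in the gas phase on the exo ortho path. The exo meta path comes to a 17.4 kcal/mol barrier in electronic energy above the separated molecules at ωB97M-V/def2-TZVP//B3LYP-D3(BJ)/def2-SVP in the gas phase on the exo meta path. The endo meta path has a 16.8 kcal/mol barrier in electronic energy above the separated molecules at ωB97M-V/def2-TZVP//B3LYP-D3(BJ)/def2-SVP in the gas phase on the endo meta path. How wide is the spread? The four values span a range of 1.2 kcal/mol between the lowest and the highest value of the barrier in electronic energy above the separated molecules at ωB97M-V/def2-TZVP//B3LYP-D3(BJ)/def2-SVP in the gas phase in the series.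

What of the two meta paths against each other? In the calculation, the barrier in electronic energy above the separated molecules at ωB97M-V/def2-TZVP//B3LYP-D3(BJ)/def2-SVP in the gas phase of the endo meta path and that of the exo meta path lie 0.6 kcal/mol apart, which counts as about the same. As for the verdict, the endo meta path and the exo meta path lie too close to name a winner.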